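Start with what is drawn. The reactant `O=[C:4]1C[CH:8]=[C:6](O)C=[N:3]1` is a six-membered ring. C4 is a carbonyl carbon, bonded on one side to the ring nitrogen N3 and on the other to a methylene group. That methylene group leads on to C8, an alkene carbon bearing one hydrogen. C8 is double-bonded to C6, which carries the hydroxyl group. C6 is joined to an imine carbon, and that carbon is double-bonded to N3.

The product `O=[C:4]1C[CH:8]1[C:6]1(O)C=[N:3]1` holds two three-membered rings joined by the C6-C8 bond. One ring is made of C4, the methylene carbon and C8, and it keeps the carbonyl oxygen on C4. The second ring is made of C6, the imine carbon and N3, with the hydroxyl group still on C6. To get there, C4-N3 breaks, C4-C8 forms and C6-N3 forms, while C6-C8 drops to a single bond. The four reacting atoms C4, N3, C6 and C8 make up a ring of four atoms at the transition state.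

What would one say from the drawings alone? The forecaster reasoned that both small rings of the product would be costly and that the conjugation of the reactant would be lost with nothing to pay for it. It reasoned that the step should therefore be strongly uphill, and it expected a late transition state and a very high barrier. On the sequence, the forecaster thought that stretching C4-N3 would be the cheapest way to begin, since this would free C4 to reach for C8 and N3 to reach for C6. The forecaster pictured a cleavage stage and then a stage of double ring closure, so it expected a path in two stages over one saddle point.

Now along the computed path. Two conventions are needed for that: unless something else is named, an energy here is an electronic energy at B3LYP-D3(BJ)/def2-SVP in the gas phase, and a barrier is counted from the minimum at the reactant end of the path, and the bond orders are of Wiberg's kind, in the IAO basis.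

The place to look on the way up is the carbonyl carbon C4, which has one partner to give up and another to take on. 49% into the stretch of the path in which the bonds change, the electronic energy at B3LYP-D3(BJ)/def2-SVP in the gas phase stands at 87.7 kcal/mol above the minimum at the reactant end of the path; C4-C8 is 1.69 Å long (bond order 0.54), C6-N3 is 2.23 Å long (0.16), C4-N3 is 2.31 Å long (0.33).

Where is the top? The transition state comes at 59% of the stretch of the path in which the bonds change. The climb to it comes out as a 91.2 kcal/mol barrier in electronic energy above the minimum at the reactant end of the path at B3LYP-D3(BJ)/def2-SVP in the gas phase. A single-point energy on the same geometries gives a 93.2 kcal/mol barrier in electronic energy above the minimum at the reactant end of the path at ωB97M-V/def2-TZVP//B3LYP-D3(BJ)/def2-SVP in the gas phase. As to height, the blind forecast of 72.0 kcal/mol for the barrier in electronic energy above the minimum at the reactant end of the path at B3LYP-D3(BJ)/def2-SVP in the gas phase came out 19.2 kcal/mol too low. On the position of the saddle point, the blind forecast that the transition state would be late holds: judged by how far the bond changes have come, the transition state is late.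

Next comes the nitrogen end, where N3 has to find C6. C4-N3 is half changed at 36% of the stretch of the path in which the bonds change, and C6-N3 is half changed at 69% of that stretch. The blind forecast that C4-N3 would change before C6-N3 along the path holds: along the path C6-N3 lags behind C4-N3. For the two new bonds set side by side, along the path C6-N3 lags behind C4-C8.

Does the path pause anywhere between cleavage and closure? The blind forecast that the path would run in two stages does not hold: the path runs in one stage.

What remains is the far end of the stretch, where both three-membered rings can be inspected through their new bonds. 100% into the stretch of the path in which the bonds change, the electronic energy at B3LYP-D3(BJ)/def2-SVP in the gas phase stands at 77.0 kcal/mol above the minimum at the reactant end of the path; C4-C8 is 1.50 Å long (bond order 0.91), C6-N3 is 1.65 Å long (0.78), C4-N3 is 2.73 Å long (0.02).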